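`C[C:3](C)([S@@+:9]([CH2-:1])[c:5]1ccccc1Cl)[CH3:6]`

What do the two sides of this step consist of, and which bonds between the named atoms are new or gone? S9 in the reactant carries a formal positive charge and three carbon groups: C1, a methylene carbon with a formal negative charge; C5, a carbon of a benzene ring that has a chlorine on the neighbouring ring carbon; and C3, which belongs to a tert-butyl group. C3 bears two methyl groups and C6, and C6 is a methyl carbon that holds H6 among its three hydrogens. The reaction as drawn is `C[C:3](C)([S@@+:9]([CH2-:1])[c:5]1ccccc1Cl)[CH3:6]>>Clc1cccc[c:5]1[S:9][CH3:1].C[C:3](C)=[CH2:6]`. The step drawn here, read from left to right, is an alpha',beta elimination of a free sulfonium ylide over five centres, the ylide carbon taking the beta hydrogen, giving an alkene and a sulfide. The left side is the single molecule `[CH2-:1][S@@+:9]([c:5]1ccccc1Cl)[C:3](C)(C)[CH3:6]`. The right side has two molecules, the sulfide `[CH3:1][S:9][c:5]1ccccc1Cl` and the alkene `[CH2:6]=[C:3](C)C`. The new bond is H6-C1, which turns C1 into a methyl carbon on S9. H6-C6 breaks and C3-S9 breaks, H6 passing from C6 to C1. C6-C3 rises to a double bond, with C6 as the methylene end of the alkene and two methyl groups on C3. S9 in the sulfide is neutral and holds C1 and C5, and the formal charges of the ylide are gone. All energies are electronic energies in the gas phase; each reaction energy is taken between the separate, relaxed molecules of the two sides; the geometries come from B3LYP-D3(BJ)/def2-SVP and stay the same at both levels. This step's reaction energy reads -32.7 kcal/mol at B3LYP-D3(BJ)/def2-SVP and -32.1 kcal/mol at B3LYP-D3(BJ)/def2-TZVP; that is a shift of +0.6 kcal/mol. In this class, with 62 steps counted, the shift has a median of +1.6 kcal/mol, eight of ten from +0.6 kcal/mol to +2.6 kcal/mol; this step, one of those counted, lies at the lower end of that span. With a further step of this class in hand, its reaction energy at B3LYP-D3(BJ)/def2-SVP plus 1.6 kcal/mol stands for the one at B3LYP-D3(BJ)/def2-TZVP, with a margin of 1.0 kcal/mol (how far that span reaches from its median); the margin is on the shift between the two levels alone, not on how accurate either level is; in this class the margin exceeds half of the median shift (1.0 kcal/mol against 1.6 kcal/mol): eight of ten counted steps shift the same way, by anything from +0.6 kcal/mol to +2.6 kcal/mol, so the rule gives the direction rather than the size. Applied to this step, the rule turns -32.7 kcal/mol into -31.1 kcal/mol (plus 1.6 kcal/mol); the value computed at B3LYP-D3(BJ)/def2-TZVP is -32.1 kcal/mol; the difference, 1.0 kcal/mol, is inside the margin; the rule aside, only 0.6 kcal/mol separates the value at B3LYP-D3(BJ)/def2-SVP from the value at B3LYP-D3(BJ)/def2-TZVP: the estimate lies further off than that.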